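What sits on and next to the reacting atoms in `C[S@:3](=O)[O:9][CH2:1][C:8](CC#N)=[CH2:2]>>C[S@@:3](=O)([CH2:2][C:8](CC#N)=[CH2:1])=[O:9]`?

The step drawn here, read from left to right, is a [2,3] rearrangement of an allyl sulfinate to an allyl sulfone.

In the allyl sulfinate, S3 carries a methyl group, an oxo oxygen and O9. O9 links S3 to the methylene carbon C1. C1 is attached to C8, which bears a cyanomethyl group and is double-bonded to the methylene end C2.

Which bonds change? The new bond C2-S3 forms and C1-O9 breaks. C2-C8 drops to a single bond, C8-C1 rises to a double bond, and O9-S3 rises to a double bond.

What stands at these atoms in the allyl sulfone? S3 carries four groups: the methyl group, two oxo oxygens, one of them O9, and the allyl chain through C2. C2 is a methylene carbon between S3 and C8, and C1 is now the methylene end of the double bond to C8.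

Which atoms make up the ring at the saddle point? There S3, O9, C1, C8 and C2 form a ring of five atoms.

As its zero a barrier has the reactant at its lowest located minimum; all barriers rest on electronic energies from B3LYP-D3(BJ)/def2-SVP; a solvent model enters by single points alone, on the geometries optimised in the gas phase.

For this step the calculation gives a barrier of 38.5 kcal/mol in the gas phase and of 34.6 kcal/mol in a conductor-like polarizable continuum model of acetonitrile, and the shift is -3.9 kcal/mol.

With 96 steps of this class counted, the median shift of the barrier is -3.2 kcal/mol; eight of ten lie between -4.4 kcal/mol and -2.5 kcal/mol; this step belongs to those counted and lies within that span.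

For a further step that belongs to this class, the barrier in the conductor-like model of acetonitrile is estimated as the one in the gas phase less 3.2 kcal/mol, the margin being 1.2 kcal/mol (so far does the span reach from its median); that margin is on the change of medium alone.

For the step at hand, 38.5 kcal/mol less 3.2 kcal/mol gives 35.3 kcal/mol; the barrier computed in the conductor-like model of acetonitrile is 34.6 kcal/mol; the gap, 0.7 kcal/mol, lies inside the margin; with nothing taken off the gap would be 3.9 kcal/mol.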